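What can be read off the drawings before any number is asked for? The dipole `[CH2:1]=[N+:6]=[N-:4]` has a methylene end, C1, and a terminal nitrogen, N4, with N6 between them. The alkene `C[Si](C)(C)[C:3](C)=[CH2:9]` has two unlike ends. C3 carries a methyl group and a trimethylsilyl group, whereas C9 is a plain methylene.

Two orientations follow. In the substituted carbon at nitrogen path, C1-C9 forms and N4-C3 forms, giving `C[C@:3]1([Si](C)(C)C)[CH2:9][CH2:1][N:6]=[N:4]1`. In the substituted carbon at carbon path, C1-C3 forms and N4-C9 forms, giving `CC1([Si](C)(C)C)CN=NC1`. In both, the reacting atoms form a ring of five atoms at the transition state, and both products are five-membered rings.

What would one say from the structures alone? The forecaster reasoned that the carbon end of the dipole is its nucleophilic end and would seek the unsubstituted methylene of the alkene. It reasoned that the silyl group should make that methylene the accepting site and should stabilise negative character building next to silicon. The forecaster argued that a carbon-carbon bond made at the doubly substituted carbon would run into the groups there, while the thin nitrogen end could be accommodated. The forecaster expected that the substituted carbon at nitrogen path would have the lower barrier, and that the silyl group would widen the gap beyond that of a simple alkene.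

To test this an energy convention is needed: the level is ωB97M-V/def2-TZVP//B3LYP-D3(BJ)/def2-SVP in the gas phase and the energies are given in electronic energy, unless something else is named; a barrier is counted from the separated molecules. On the question of which barrier stands where, the blind forecast that the substituted carbon at nitrogen path would have the lower barrier holds: the barrier in electronic energy above the separated molecules at ωB97M-V/def2-TZVP//B3LYP-D3(BJ)/def2-SVP in the gas phase on the substituted carbon at carbon path, 16.7 kcal/mol, is higher than that on the substituted carbon at nitrogen path, 14.7 kcal/mol. The blind forecast of 3.5 kcal/mol for the gap by which the substituted carbon at nitrogen path would lie below the other, both barriers taken in electronic energy above the separated molecules at ωB97M-V/def2-TZVP//B3LYP-D3(BJ)/def2-SVP in the gas phase, came out 1.5 kcal/mol too large, which counts as a hit.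

What then is the verdict of the calculation itself? As computed, the barrier in electronic energy above the separated molecules at ωB97M-V/def2-TZVP//B3LYP-D3(BJ)/def2-SVP in the gas phase of the substituted carbon at nitrogen path lies 2.0 kcal/mol below that of the substituted carbon at carbon path, and the substituted carbon at nitrogen path is favoured over the substituted carbon at carbon path, of the paths computed. Does the product side differ too? Here the reaction energy in electronic energy between the separate, relaxed molecules of the two sides at ωB97M-V/def2-TZVP//B3LYP-D3(BJ)/def2-SVP in the gas phase on the substituted carbon at carbon path, -37.4 kcal/mol, is higher than that on the substituted carbon at nitrogen path, -40.0 kcal/mol.

What sets the two saddle points apart? That requires a measure of bonding: bond orders are Wiberg bond orders in the IAO basis, at B3LYP-D3(BJ)/def2-SVP. How far along do they lie? In the optimised structures the transition state is early in both paths, and the mean share of their change in bond order that the two forming bonds have made at the transition state of the substituted carbon at carbon path, 34%, and that at the transition state of the substituted carbon at nitrogen path, 31%, are about the same. How do the two new bonds share the work in each path? With the substituted carbon at nitrogen, C1-C9 stands at 37% of its change in bond order at the transition state of the substituted carbon at nitrogen path, and N4-C3 stands at 26% of its change in bond order. With the substituted carbon at carbon, C1-C3 stands at 35% of its change in bond order at the transition state of the substituted carbon at carbon path, and N4-C9 stands at 33% of its change in bond order; C1-C3 and N4-C9 are about equally far along at the transition state of the substituted carbon at carbon path. Condensed into one index, the synchronicity at the transition state of the substituted carbon at nitrogen path, 0.83, is smaller than that at the transition state of the substituted carbon at carbon path, 0.97.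

One thing remains to be known: what the level used for the geometries says on its own. There, the barrier in electronic energy above the separated molecules at B3LYP-D3(BJ)/def2-SVP in the gas phase on the substituted carbon at nitrogen path, 10.3 kcal/mol, is lower than that on the substituted carbon at carbon path, 12.9 kcal/mol.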